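Which bonds have to be made and broken in `CC(=O)[C:5]#[N+:1][O-:8].CC(=O)N(C)[CH:6]=[CH2:3]>>CC(=O)N(C)[C@@H:6]1[O:8][N:1]=[C:5](C(C)=O)[CH2:3]1`, and what does the calculation say of this step?

Two bonds form, C5-C3 and O8-C6.

As drawn, from left to right, this step is a 1,3-dipolar cycloaddition of a nitrile oxide to an alkene.

On the left stand two molecules. In the nitrile oxide, C5 is triple-bonded to N1, which carries the formal positive charge, and O8, bonded to N1, carries the formal negative charge. C5 also bears an acetyl group. In the alkene, C3 is a terminal methylene carbon double-bonded to C6, and C6 bears one hydrogen and an amide nitrogen, which in turn carries a methyl group and an acetyl group.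

On the right stands one molecule, with a five-membered ring that runs from C5 through N1, O8, C6 and C3 back to C5. C5-N1 drops to a double bond and C3-C6 drops to a single bond; none of the drawn bonds breaks outright. The formal charges on N1 and O8 are gone from the product. C3 is now a ring methylene carbon, and C6, bonded to O8, the amide nitrogen, C3 and one hydrogen, is a stereocentre drawn with one configuration.

Both levels are run on one set of geometries, from B3LYP-D3(BJ)/def2-SVP; reaction energies are differences between the separate, relaxed molecules of the two sides; the energies are electronic, in the gas phase. For this step the calculation gives a reaction energy of -49.3 kcal/mol at M06-2X/def2-TZVP and of -53.3 kcal/mol at ωB97M-V/def2-TZVP; that is a shift of -4.0 kcal/mol. Over 1,539 counted steps of this class, the median shift is -4.3 kcal/mol, with eight of ten between -5.1 kcal/mol and -3.3 kcal/mol; this step, one of those counted, lies inside that span. With a further step of this class in hand, take 4.3 kcal/mol off the value at M06-2X/def2-TZVP, and the result estimates that step's reaction energy at ωB97M-V/def2-TZVP; 1.0 kcal/mol is the margin, that span's farthest reach from its median; the margin tells how well the one level can stand in for the other in this class, not how accurate either is. Worked on this step, -49.3 kcal/mol less 4.3 kcal/mol makes -53.6 kcal/mol; the calculation at ωB97M-V/def2-TZVP has -53.3 kcal/mol; the difference, 0.3 kcal/mol, is inside the margin.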